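`C[C:1](C(F)(F)F)=[CH2:6].C1CC1[C:10](=[O:3])[O:2][OH:4]`

A trifluoromethyl group and a methyl group sit on C1, and a cyclopropyl group sits on C10, in the reaction as drawn: `C[C:1](C(F)(F)F)=[CH2:6].C1CC1[C:10](=[O:3])[O:2][OH:4]>>C[C@:1]1(C(F)(F)F)[CH2:6][O:4]1.C1CC1[C:10]([OH:3])=[O:2]`. As drawn, from left to right, this step is an epoxidation of an alkene by a peracid (the Prilezhaev reaction).

Two molecules stand on the left. The alkene `[CH2:6]=[C:1](C)C(F)(F)F` has its double bond between C1 and the methylene end C6. The peracid `[O:3]=[C:10]([O:2][OH:4])C1CC1` carries a peroxy chain on its carbonyl carbon C10: O2 is bonded to C10, O4 to O2 and H4 to O4, while O3 is the carbonyl oxygen. Two molecules stand on the right as well: the epoxide `C[C@:1]1(C(F)(F)F)[CH2:6][O:4]1`, a three-membered ring of two carbons and one oxygen, and cyclopropanecarboxylic acid `O=C(O)C1CC1`. The epoxide is drawn as a single enantiomer, with its stereocentre at C1.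

The ring oxygen is O4: the bonds C6-O4 and C1-O4 form, and C6-C1 drops to a single bond. The O4-O2 bond breaks, and the O4-H4 bond breaks as well. On the acid side, the H4-O3 bond forms, which makes O3 the hydroxyl oxygen. C10-O3 drops to a single bond, and O2-C10 rises to a double bond, with O2 as the carbonyl oxygen of the acid.

Throughout this class two molecules become two others; a reaction energy here is the product side's energy less the reactant side's, taken between the separate, relaxed molecules of the two sides; the geometries, the harmonic frequencies and the energies all come from one level, B3LYP-D3(BJ)/def2-SVP in the gas phase; each species counts as an ideal gas at 1 atm, 298.15 K. This step's reaction energy is -47.9 kcal/mol in electronic energy and -46.1 kcal/mol in free energy: a correction of +1.8 kcal/mol. By itself the entropy term is +0.8 kcal/mol: no molecule is gained or lost, so little free motion is traded for vibration or back; beside the entropy term stands +1.0 kcal/mol of zero-point energy and thermal enthalpy. For the 2,071 computed steps of whatever class in which two molecules become two others, the largest with 23 non-hydrogen atoms, the correction has a median of +1.9 kcal/mol, and four in five lie between +0.1 kcal/mol and +3.7 kcal/mol; so a step of no known class is estimated by its electronic reaction energy plus 1.9 kcal/mol, with 1.8 kcal/mol as the margin. A step run backwards has the opposite correction, though, so that estimate holds only for steps like those counted. Narrowed to this class (503 counted steps) the median correction is +1.9 kcal/mol and four in five fall between +1.4 kcal/mol and +2.4 kcal/mol; this step's own correction lies inside that range. The reaction energy in free energy of a further step of this class is estimated by its electronic reaction energy plus 1.9 kcal/mol, the margin being 0.5 kcal/mol, that range's farthest reach from its median; a margin here is on the correction alone, not on the reaction energy's own accuracy. Worked on this step, the rule by the count of molecules gives -46.0 kcal/mol; computed: -46.1 kcal/mol; 0.1 kcal/mol apart, inside the count's margin of 1.8 kcal/mol. Worked with the class's median, -47.9 kcal/mol plus 1.9 kcal/mol comes to -46.0 kcal/mol, 0.1 kcal/mol from the computed -46.1 kcal/mol, inside the class's margin of 0.5 kcal/mol; on this step neither rule is the closer.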